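The groups beside the moving bond are where your question about what each turn costs begins. Molecule A is `S(=O)(=O)(c1ccc(c(C#N)c1)O[c:5]1ccc(Cl)[cH:1][c:2]1-[c:7]1[n:4]ccn[c:6]1[CH3:3])Nc1sncn1`, and molecule B is `[c:14]1(ccc(C)[cH:15][c:11]1-[c:9]1[c:13](cn(C)[n:12]1)C)[O:10]c1ccc(cc1C#N)S(=O)(=O)Nc1ncns1`. In both drawings, a benzene ring carries an ether oxygen on a carbon beside the axis, and the partner ring has a methyl group and a bare ring nitrogen on the atoms flanking it. Both ether oxygens lead onward to a benzene ring bearing a cyano group and a sulfonamide arm. Each shows a turn around the bond linking two aromatic rings, through the plane. What differs is the partner ring: molecule A has a pyrazine, its nitrogens across the ring from each other, while molecule B has a pyrazole, with a methyl-bearing nitrogen bonded to N12. The benzene rings differ as well, with chlorine on the carbon beside C1 in molecule A and a methyl group on the carbon beside C15 in molecule B. OrbMol v2 (a neural network potential) gave both geometries and energies. Take molecule A now, atom by atom. Around C7-C2 of molecule A, C6 bears a methyl group, N4 is bare, C5 bears an ether oxygen and C1 bears a hydrogen. Going through the plane brings C6 of molecule A past C1 and N4 past C5. Follow the dihedral angle along the path. The twist about C7-C2 of molecule A goes from about 65° at the outset to 1° at the top and to about 65° at the finish. The scale is gas-phase electronic energy, from the starting minimum. The path runs over a saddle point 11.1 kcal/mol above the start for molecule A. A single starting conformer stands behind each barrier. On the edge where C6 of molecule A faces C1, the closest contact at the top is H3···H1 at 1.97 Å. The end of molecule A lies at 0.5 kcal/mol against the start, which counts as level. The potential mimics ωB97M-V in def2-TZVPD. Now read the other drawing in the same order. Next to the axis of molecule B, C13 bears a methyl group, N12 is bare, C14 bears an ether oxygen and C15 bears a hydrogen. Going through the plane brings C14 of molecule B past N12 and C15 past C13. The twist about C11-C9 of molecule B is about 50° at the outset, 1° at the top and about 45° at the finish. This path crosses a barrier of 3.7 kcal/mol for molecule B. Where C14 of molecule B passes N12, the nearest approach is O10···N12 at 2.68 Å. Counted from the start, the final form of molecule B is 1.4 kcal/mol higher. Each molecule has one computed saddle point here, and more may exist. Now set the barriers side by side. Molecule A has the higher barrier, 7.4 kcal/mol above that of molecule B. Look back at the pyrazine and the pyrazole in the drawings. These are different molecules, so a gap in barrier need not come from the axis alone.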